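`C[O:7][C:3]Cl.c1ccc([SiH3:8])cc1`

C3-Si8 and C3-H8 are the new bonds, and Si8-H8 is the bond that breaks, in the reaction `C[O:7][C:3]Cl.c1ccc([SiH3:8])cc1>>C[O:7][C@@H:3](Cl)[SiH2:8]c1ccccc1`. The three bonds involve just three atoms: C3, Si8 and H8.

On the left, `C[O:7][C:3]Cl` has a carbon, C3, that carries two groups: the oxygen O7 with its methyl group, and a chlorine atom. C3 bears no hydrogen. The second partner, `[SiH3:8]c1ccccc1`, has a silicon atom, Si8, that carries a benzene ring and three hydrogens, and H8 is one of those three. On the right, in `C[O:7][C@@H:3](Cl)[SiH2:8]c1ccccc1`, C3 carries four groups: O7, the chlorine, Si8 and the former H8. Si8 keeps its ring and its two other hydrogens. H8 has moved from the silicon to the carbon, and the two partners are now one molecule.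

As drawn, from left to right, this step is an insertion of a singlet carbene into the Si-H bond of a hydrosilane.

Both new bonds end at C3, and H8 leaves Si8 for that carbon. These three bonds are the ones to watch along the path, each by its length and its order. Unless something else is named, barriers are counted from the complex of the two partners and given in electronic energy, in the gas phase, at B3LYP-D3(BJ)/def2-SVP. By bond order is meant the Wiberg bond order in the IAO basis, by charge the IAO charge.

How far from C3 do Si8 and H8 stand on the reactant side of the transition state? 26% of the way along the stretch of the path in which the bonds change, the electronic energy at B3LYP-D3(BJ)/def2-SVP in the gas phase lies 6.7 kcal/mol above the complex of the two partners; C3-Si8 measures 2.61 Å (bond order 0.16), C3-H8 measures 2.37 Å (0.04), Si8-H8 measures 1.50 Å (0.89).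

The saddle point itself comes next. Where on the way does the transition state lie? The transition state is reached at 74% of the stretch of the path in which the bonds change.

How far have C3-Si8, C3-H8 and Si8-H8 changed there, counted over all three? At the transition state the three forming and breaking bonds stand, on average, at 45% of their change in bond order; under 40% counts as early and over 60% as late, so it is central; the per cent of the stretch measures something else, the place on the way.

How high does the path stand at this transition state? The calculation gives a 12.2 kcal/mol barrier above the complex of the two partners, in electronic energy at B3LYP-D3(BJ)/def2-SVP in the gas phase. Beside it stands a 12.2 kcal/mol barrier above the complex of the two partners, in electronic energy at ωB97M-V/def2-TZVP//B3LYP-D3(BJ)/def2-SVP in the gas phase.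

Along the path the bonds change in one stage.

The two new bonds and Si8-H8 remain to be read on the product side of the transition state. What has become of them there? 99% of the way along the stretch of the path in which the bonds change, the electronic energy at B3LYP-D3(BJ)/def2-SVP in the gas phase lies 18.9 kcal/mol below the complex of the two partners; C3-Si8 measures 1.93 Å (bond order 0.80), C3-H8 measures 1.14 Å (0.88), Si8-H8 measures 2.02 Å (0.05).

At 99% of that stretch the path is not yet at its end: the energy there lies 36.3 kcal/mol above the minimum at the product end of the path. The whole step has a reaction energy of -55.2 kcal/mol between the minima at the two ends of the path, in electronic energy at B3LYP-D3(BJ)/def2-SVP in the gas phase.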